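Before any number, what is actually drawn? `COC(=O)[c:1]1[n:11][cH:3][cH:8][n:4][n:6]1.C[C:2](C)=[CH2:10]>>COC(=O)[C@@:1]12[N:11]=[CH:3][C@@H:8]([N:4]=[N:6]1)[C:2](C)(C)[CH2:10]2` The ester group sits on C1, and C1 stands between two ring nitrogens, N6 and N11. C8, across the six-membered ring from C1, carries a hydrogen and has N4 and C3 as neighbours. On the alkene, two methyl groups sit on C2, and C10 is the methylene end. Two bonds form, C1-C10 and C8-C2, so a bridge of two carbons comes to span the ring. C10-C2 drops to a single bond, and N6-N4 and N11-C3 each rise to a double bond.

The step drawn here, read from left to right, is a Diels-Alder reaction of an azine with an alkene.

How high is the barrier of this step? And what must be known before one figure can carry that name: which kind of energy, and counted from where? The convention comes ahead of any figure: the level here is ωB97M-V/def2-TZVP//B3LYP-D3(BJ)/def2-SVP in the gas phase and the kind of energy electronic energy, save where another is named; a barrier is measured from the separated molecules. The calculation places the saddle point at a barrier of 17.9 kcal/mol above the separated molecules, in electronic energy at ωB97M-V/def2-TZVP//B3LYP-D3(BJ)/def2-SVP in the gas phase. Does the zero-point term alter that? The step then shows a barrier of 19.6 kcal/mol above the separated molecules, in electronic energy with zero-point energy at ωB97M-V/def2-TZVP//B3LYP-D3(BJ)/def2-SVP in the gas phase. What of the enthalpy? Here the step has a barrier of 18.7 kcal/mol above the separated molecules, in enthalpy at ωB97M-V/def2-TZVP//B3LYP-D3(BJ)/def2-SVP in the gas phase. And the free energy? The step carries a barrier of 33.4 kcal/mol above the separated molecules, in free energy (harmonic, 1 atm) at ωB97M-V/def2-TZVP//B3LYP-D3(BJ)/def2-SVP in the gas phase. Put as a shift, going from electronic energy to free energy (harmonic, 1 atm) at B3LYP-D3(BJ)/def2-SVP in the gas phase raises the barrier, counted from the separated molecules, by 15.5 kcal/mol. Does the treatment of the low modes matter? The computed figure is a barrier of 33.5 kcal/mol above the separated molecules, in free energy (low modes after Grimme, 1 atm) at ωB97M-V/def2-TZVP//B3LYP-D3(BJ)/def2-SVP in the gas phase.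

For dissolved molecules, the standard state is the reference concentration at which every species is taken when its free energy is quoted. At that reference the step has a barrier of 31.5 kcal/mol above the separated molecules, in free energy (harmonic, 1 M) at ωB97M-V/def2-TZVP//B3LYP-D3(BJ)/def2-SVP in the gas phase. With the low modes treated as well, the saddle point stands at a barrier of 31.6 kcal/mol above the separated molecules, in free energy (low modes after Grimme, 1 M) at ωB97M-V/def2-TZVP//B3LYP-D3(BJ)/def2-SVP in the gas phase.

From where, though, is all this counted? The two partners also form a complex, and the count can begin there. From that start the step has a barrier of 23.8 kcal/mol above the complex of the two partners, in electronic energy at ωB97M-V/def2-TZVP//B3LYP-D3(BJ)/def2-SVP in the gas phase. The free energy from the same start comes to a barrier of 28.7 kcal/mol above the complex of the two partners, in free energy (harmonic, 1 atm) at ωB97M-V/def2-TZVP//B3LYP-D3(BJ)/def2-SVP in the gas phase. How far apart do the two zeros lie? Counted from the complex of the two partners the barrier in electronic energy at B3LYP-D3(BJ)/def2-SVP in the gas phase is 8.3 kcal/mol higher than counted from the separated molecules. One caution: in a basis of this size each partner borrows the other's basis functions once the two are close, which lowers the complex and the transition state by a few kcal/mol against the separated molecules (basis-set superposition).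

Where does the step lead? The path has a reaction energy between the minima at the two ends of the path, in electronic energy at B3LYP-D3(BJ)/def2-SVP in the gas phase that comes to -6.7 kcal/mol. The step has a reaction energy between the minima at the two ends of the path, in electronic energy at ωB97M-V/def2-TZVP//B3LYP-D3(BJ)/def2-SVP in the gas phase that comes to -13.8 kcal/mol.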